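`CC/[CH:2]=[CH:6]/[CH2:8][O:7][C:4](SC)=[S:5]`

Start with the ring of six reacting atoms at the saddle point of this step, S5, C4, O7, C8, C6 and C2, in the reaction `CC/[CH:2]=[CH:6]/[CH2:8][O:7][C:4](SC)=[S:5]>>CC[C@H:2]([CH:6]=[CH2:8])[S:5][C:4](SC)=[O:7]`. On the left, C2 and C6 are the two alkene carbons. C2 carries an ethyl group, and C6 is joined to the methylene carbon C8. C8 is bonded to O7, and O7 is bonded to C4, which carries the methylthio group and a double bond to S5. On the right, S5 is bonded to C2, the alkene now lies between C6 and C8, and C4 has a double bond to O7.

Reading across the arrow, the new bond S5-C2 forms and O7-C8 breaks. C4-O7 rises to a double bond and S5-C4 drops to a single bond. C8-C6 rises to a double bond and C6-C2 drops to a single bond. As drawn, from left to right, this step is a [3,3] rearrangement of an O-allylic thiono compound to the S-allylic thiolo compound, drawn as one step. In the calculation, the ring at the saddle point is a boat.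

The saddle point and the minima on both sides were optimised at B3LYP-D3(BJ)/def2-SVP in the gas phase, and every other level here is a single point on those structures. Anyone planning a synthesis around this step has two plain questions. How high does the saddle point stand above the reactant? And how much does that figure change with the level used?

What follows is electronic energy at B3LYP-D3(BJ)/def2-SVP in the gas phase, with each barrier counted from the reactant at its lowest located minimum, wherever nothing else is named. The level of the structures themselves gives a barrier of 24.5 kcal/mol at B3LYP-D3(BJ)/def2-SVP in the gas phase, in electronic energy, above the reactant at its lowest located minimum. Now the single points, taken in turn. The first returns a barrier of 25.9 kcal/mol at B3LYP/6-31G(d)//B3LYP-D3(BJ)/def2-SVP in the gas phase, in electronic energy, above the reactant at its lowest located minimum. The second returns a barrier of 27.0 kcal/mol at B3LYP/def2-SVP//B3LYP-D3(BJ)/def2-SVP in the gas phase, in electronic energy, above the reactant at its lowest located minimum. The third returns a barrier of 27.7 kcal/mol at PBE0-D3(BJ)/def2-SVP//B3LYP-D3(BJ)/def2-SVP in the gas phase, in electronic energy, above the reactant at its lowest located minimum.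

What about the far end of the path, where the product stands against the reactant? The level of the structures brings a -11.1 kcal/mol reaction energy at B3LYP-D3(BJ)/def2-SVP in the gas phase, in electronic energy, between the reactant and the product, each at its lowest located minimum. The first single point brings a -8.9 kcal/mol reaction energy at B3LYP/6-31G(d)//B3LYP-D3(BJ)/def2-SVP in the gas phase, in electronic energy, between the reactant and the product, each at its lowest located minimum. The second brings a -9.7 kcal/mol reaction energy at B3LYP/def2-SVP//B3LYP-D3(BJ)/def2-SVP in the gas phase, in electronic energy, between the reactant and the product, each at its lowest located minimum. The third brings a -11.3 kcal/mol reaction energy at PBE0-D3(BJ)/def2-SVP//B3LYP-D3(BJ)/def2-SVP in the gas phase, in electronic energy, between the reactant and the product, each at its lowest located minimum.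

Back to the barrier, with each single point set beside the level of the structures. In electronic energy in the gas phase, the change from B3LYP-D3(BJ)/def2-SVP to B3LYP/6-31G(d)//B3LYP-D3(BJ)/def2-SVP raises the barrier, counted from the reactant at its lowest located minimum, by 1.4 kcal/mol. Next in line, at B3LYP-D3(BJ)/def2-SVP, in electronic energy, the D3(BJ) dispersion term lowers the barrier, counted from the reactant at its lowest located minimum, by 2.5 kcal/mol. In electronic energy in the gas phase, the change from B3LYP-D3(BJ)/def2-SVP to PBE0-D3(BJ)/def2-SVP//B3LYP-D3(BJ)/def2-SVP raises the barrier, counted from the reactant at its lowest located minimum, by 3.2 kcal/mol.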